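`CC(=O)[N-:9][N+:7](C)=[CH2:8].C[C:5]#[CH:4]>>CC(=O)[N:9]1[N:7](C)[CH2:8][C:5](C)=[CH:4]1`

`CC(=O)[N-:9][N+:7](C)=[CH2:8].CO[C:5]#[CH:4]>>CO[C:5]1=[CH:4][N:9](C(C)=O)[N:7](C)[CH2:8]1`

Taken from left to right as drawn, the one reaction is a 1,3-dipolar cycloaddition of an azomethine imine to an alkyne and so is the other.

One thing differs between the two drawings: the methyl member carries a methyl group on the alkyne carbon C5, and the methoxy member carries a methoxy group there, joined through its oxygen. On the left-hand side of each stand two molecules. One is the azomethine imine, with an acetyl group on N9, a methyl group on N7 and a methylene end at C8; it has a positive charge on N7 and a negative charge on N9. The other is the alkyne, whose second carbon, C4, carries a hydrogen. On the right-hand side of each stands one neutral molecule, built around a five-membered ring of N9, N7, C8, C5 and C4. Two bonds are new there: C8-C5 and N9-C4. C8-N7 drops to a single bond, and C5-C4, a triple bond on the left, is a double bond on the right. Both charges are gone. On both sides the changed group sits directly on C5, an atom whose bonds change. In the ring, C5 is bonded to C4 and C8, and N9 and N7 are each two bonds from it.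

The reaction energies compared are electronic ones, for the gas phase; reaction energies are ranked with their signs, the more negative being the lower, and not ranked at 1.0 kcal/mol or less apart; both reaction energies are defined alike: the difference between the separate, relaxed molecules of the two sides, with the left-hand side subtracted; the four numbers rest on the structures optimised at B3LYP-D3(BJ)/def2-SVP.

The reaction energies at B3LYP-D3(BJ)/def2-SVP are -63.5 kcal/mol (the methyl member) and -71.7 kcal/mol (the methoxy member): a difference of 8.2 kcal/mol, and the methoxy member lies lower.

At ωB97M-V/def2-TZVP the methyl member shows a reaction energy of -61.9 kcal/mol, the methoxy member one of -70.9 kcal/mol; the difference comes to 9.0 kcal/mol, and the lower value belongs to the methoxy member.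

Subtracting the methyl member's reaction energy from the methoxy member's gives the energy of a formal exchange: the methoxy member's reaction forwards, the methyl member's backwards.

Between B3LYP-D3(BJ)/def2-SVP and ωB97M-V/def2-TZVP the shifts in reaction energy are +1.6 kcal/mol for the methyl member, +0.8 kcal/mol for the methoxy member; that takes the difference from -8.2 kcal/mol to -9.0 kcal/mol: a change of 0.8 kcal/mol.

Within the class (79 counted pairs from 92 reactions), a pair's difference changes by a median of 0.5 kcal/mol, against 1.5 kcal/mol for a reaction energy alone, both as sizes; in eight pairs out of ten the change is 1.0 kcal/mol or less; a lower member is named at B3LYP-D3(BJ)/def2-SVP in 55 pairs; at ωB97M-V/def2-TZVP that member stays lower in 55, gives way in none, and the call is too close in none; this pair is part of that count.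

Given a further pair from this class, carry the difference at B3LYP-D3(BJ)/def2-SVP over unchanged; eight times out of ten the difference at ωB97M-V/def2-TZVP lies within 1.0 kcal/mol of that; in 55 of the 55 ranked pairs the lower member stays the same; one reaction energy alone shifts by 1.5 kcal/mol in the median, at least double the 0.5 kcal/mol of a difference; whether either level is right in itself, these counts do not say.

Carried over unchanged, this pair's difference would be off by 0.8 kcal/mol, within the 1.0 kcal/mol allowed; at B3LYP-D3(BJ)/def2-SVP as at ωB97M-V/def2-TZVP, the lower reaction energy belongs to the methoxy member.

How often such an estimate holds was counted on some computed cases of the class; for further cases it may hold less often.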